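`CC[C:8](=[O:3])/[C:5](C)=[C:6](/C)[O:4][C:2](C)=O>>CC/[C:8]([O:3][C:2](C)=O)=[C:5](\C)[C:6](C)=[O:4]`

`CCO/[C:5]([C:8](CC)=[O:3])=[C:6](\C)[O:4][C:2](C)=O>>CCO/[C:5](=[C:8](\CC)[O:3][C:2](C)=O)[C:6](C)=[O:4]`

Read from left to right, both reactions drawn here are of one class: each is a 1,5-shift of an acyl group between the two oxygens of an enol ester of a 1,3-dicarbonyl compound.

The single change: C5 carries a methyl group in the methyl member and an ethoxy group, bound through its oxygen, in the ethoxy member. The rest of the drawing is identical. Each reactant is an enol ester. C6 bears a methyl group and O4, O4 bears the acetyl group through its carbonyl carbon C2, and C6 is double-bonded to C5. On its other side, C5 is bonded to C8, a ketone carbon with an ethyl group and the carbonyl oxygen O3.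

The bond changes are the same in both members: O3-C2 forms and O4-C2 breaks. Along the chain from O3 through C8, C5 and C6 to O4, O3-C8 drops to a single bond, C8-C5 rises to a double bond, C5-C6 drops to a single bond and C6-O4 rises to a double bond. The varied group sits on C5, the middle atom of that chain: C5 makes and breaks no bond to C2, O3 or O4, and it is an end of both C8-C5 and C5-C6.

Each product is again an enol ester, now with the acetyl group on O3. C8 keeps its ethyl group, and C6, with its methyl group, is the ketone carbon.

Both media use one set of geometries, optimised in the gas phase; either member's barrier starts from the reactant at its lowest located minimum; no lower barrier is named where the two lie within 1.0 kcal/mol; the numbers compared are electronic energies at B3LYP-D3(BJ)/def2-SVP.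

The methyl member's barrier stands at 12.7 kcal/mol and the ethoxy member's at 14.0 kcal/mol in the gas phase: the methyl member has the lower barrier, by 1.3 kcal/mol.

For the methyl member the barrier in a conductor-like polarizable continuum model of acetonitrile is 12.7 kcal/mol, for the ethoxy member it is 14.4 kcal/mol: the methyl member has the lower barrier, by 1.7 kcal/mol.

The barriers move by 0.0 kcal/mol for the methyl member and by +0.4 kcal/mol for the ethoxy member between the gas phase and the conductor-like model of acetonitrile; the gap between the two, counted as the ethoxy member's barrier less the methyl member's, changes from +1.3 kcal/mol to +1.7 kcal/mol, by 0.4 kcal/mol.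

Over 311 counted pairs, made of 235 reactions of this class, 0.5 kcal/mol is the median size of a barrier's move and 0.3 kcal/mol that of a gap's; eight of ten gaps move by 0.8 kcal/mol or less; where the gap is called in the gas phase, in 175 pairs, the order holds in the conductor-like model of acetonitrile in 149, turns in none and is too close to call in 26; this pair is among those counted.

Turning to a further pair of the class, the gap in the gas phase stands for the gap in the conductor-like model of acetonitrile, give or take 0.8 kcal/mol in eight cases of ten; against a gap's 0.3 kcal/mol, a barrier's own median move is 0.5 kcal/mol: more, but not twice as much; how true the continuum model is lies outside these numbers.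

This pair's own move of the gap, 0.4 kcal/mol, lies within the 0.8 kcal/mol that covers eight cases of ten; and the order stands: the lower barrier is the methyl member's in the gas phase and in the conductor-like model of acetonitrile.

How often such an estimate holds was counted on some computed cases of the class; for further cases it may hold less often.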